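How far along its path does the saddle point of this step lie, and where does that stand among the steps of its class?

In `CC(C)C[CH:9]=[CH2:4].C[C:7](=[O:8])[O:5][OH:6]>>CC(C)C[C@H:9]1[CH2:4][O:6]1.C[C:7]([OH:8])=[O:5]`, C9 carries one hydrogen and an isobutyl chain: a methylene group bonded to C9, then a carbon bearing one hydrogen and two methyl groups. C4, the other alkene carbon, is a terminal methylene group with two hydrogens and a double bond to C9. The branch of the chain stands one carbon away from C9, and the alkene bears no heteroatom on either carbon. On the other molecule, C7 carries a methyl group, a double bond to O8 and a single bond to O5. O5 is bonded to O6, and O6 bears H6, the one hydrogen on oxygen in this molecule. The alkene is `C=CCC(C)C` and the peracid is peracetic acid, `CC(=O)OO`; the products are the epoxide `CC(C)C[C@H]1CO1` and acetic acid, `CC(=O)O`.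

As drawn, from left to right, this step is an epoxidation of an alkene by a peracid (the Prilezhaev reaction).

The atom that changes partners is O6. It starts on O5 and H6, and it ends on C4 and C9. Three bonds form, C4-O6, C9-O6 and H6-O8, and two break, O6-H6 and O6-O5. C4-C9 drops to a single bond, and C4 and C9 become the carbons of the epoxide ring. C4 keeps both its hydrogens; C9 keeps its hydrogen and its isobutyl chain, and it is drawn as a stereocentre in the epoxide. H6 passes from O6 to O8. On the acid side, O5-C7 rises to a double bond and C7-O8 drops to a single bond, so O5 and O8 exchange roles: O8 was the carbonyl oxygen and now bears H6, and O5 was bonded to O6 and is now the carbonyl oxygen. C7 keeps its methyl group throughout, and no bond of the isobutyl chain changes.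

Counted from the complex of the two partners, the energies are electronic, at B3LYP-D3(BJ)/def2-SVP in the gas phase; how far a bond has come is measured by the share made of its change in Wiberg bond order from end to end of the path. The barrier comes to 19.2 kcal/mol, the reaction energy to -57.6 kcal/mol. At the saddle point C4-O6 measures 2.04 Å (bond order 0.34), C9-O6 measures 2.08 Å (bond order 0.30), H6-O8 measures 1.59 Å (bond order 0.17), O6-H6 measures 1.02 Å (bond order 0.69) and O6-O5 measures 1.85 Å (bond order 0.51). There the several forming and breaking bonds have come 29% of their way on the mean; in its class, 120 steps computed alike, the median is 28% and eight of ten lie between 23% and 32%: this step lies inside that span. Cut in two at their median reaction energy, -52.6 kcal/mol, these steps part so: the more downhill half has its saddle points at a median of 27%, the other half at 29%: in this class the bonds have come less far at the saddle points of the more downhill steps; this step is of the more downhill half. Three classes computed alike, in the order of their median reaction energies, each with that median and with the median of how far the bonds have come at its saddle points: this step's own class, 120 steps: -52.6 kcal/mol, 28%; 342 steps of the kind a [2+2] cycloaddition of a ketene with a carbonyl compound to a beta-lactone: -30.7 kcal/mol, 34%; 46 steps of the kind a 1,3-shift of a silyl group from nitrogen to oxygen: +9.2 kcal/mol, 51%. On a next step of this step's class allow for 5 points to either side of the class's median: eight of ten or more of its steps lie within that; less far the more downhill that next step is.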